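Which bonds does the step `O=c1o[cH:5][cH:7][cH:8][cH:3]1.Br[CH:6]=[CH2:2]>>O=C1O[C@H:5]2[CH:7]=[CH:8][C@@H:3]1[CH2:2][C@@H:6]2Br` make and break, and how does this step stand in its class?

Two bonds have to be made, C3-C2 and C5-C6, and no bond between two atoms is lost outright. The step drawn here, read from left to right, is a Diels-Alder reaction of a 2-pyrone with an alkene. The ring `O=c1[cH:3][cH:8][cH:7][cH:5]o1` has six members, five carbons and one oxygen: the carbonyl carbon stands between the ring oxygen and C3, C5 is bonded to the ring oxygen, and the double bonds are drawn at C7-C5 and C3-C8. The alkene `[CH2:2]=[CH:6]Br` is bromoethene, with bromine and one hydrogen on C6 and two hydrogens on C2. The product `O=C1O[C@H:5]2[CH:7]=[CH:8][C@@H:3]1[CH2:2][C@@H:6]2Br` is a bridged bicycle with C5 and C3 as bridgeheads, joined by three two-atom bridges: C7 and C8; C6 and C2; the ring oxygen and the carbonyl carbon. C2-C6 drops to a single bond, as do C7-C5 and C3-C8, and C8-C7 rises to a double bond. The new bond C5-C6 joins the carbon bearing the ring oxygen to the carbon bearing bromine, and the new bond C3-C2 joins the carbon next to the carbonyl carbon to the carbon with two hydrogens. The drawing fixes the configuration at C5, C3 and C6.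

Each reaction energy is taken between the separate, relaxed molecules of the two sides; the energies are electronic, in the gas phase; one set of geometries, optimised at B3LYP-D3(BJ)/def2-SVP, serves both levels. For this step the calculation gives a reaction energy of -28.7 kcal/mol at M06-2X/def2-TZVP and of -32.1 kcal/mol at ωB97M-V/def2-TZVP; that is a shift of -3.4 kcal/mol. Over 317 counted steps of this class, the shift has its median at -4.1 kcal/mol; -4.7 kcal/mol to -3.5 kcal/mol holds eight of ten; this step, one of those counted, lies over that span. For a further step of this class, take 4.1 kcal/mol off the value at M06-2X/def2-TZVP, and the result estimates its reaction energy at ωB97M-V/def2-TZVP, usually to within 0.6 kcal/mol, that span's farthest reach from its median; such a margin covers the move from one level to the other and says nothing of the error left at the second. On this step: -28.7 kcal/mol less 4.1 kcal/mol gives -32.8 kcal/mol; at ωB97M-V/def2-TZVP the calculation gives -32.1 kcal/mol; 0.7 kcal/mol apart, outside the margin.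

How often such an estimate holds was counted on some computed cases of the class; for further cases it may hold less often.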